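Notes to self on the methane loss from `CC(C)NNN`, with the labels as in `C[CH:2]([NH:8][NH:3]N)[CH3:9]>>C[CH-:2]/[NH+:8]=[N:3]/N.[CH4:9]`.

Start with what sits where. C2 is the central carbon of the isopropyl group: it carries the methyl carbon C9, a second methyl group, one hydrogen and the nitrogen N8. N8 is joined to N3, and N3 carries the hydrogen H3 and a terminal amino group. H3 therefore sits on the nitrogen that is two atoms away from C2. On the product side the methyl carbon C9 has left with the former H3 as methane, `[CH4:9]`. The remnant `C[CH-:2]/[NH+:8]=[N:3]/N` is drawn with a negative formal charge on C2, a positive one on N8 and a double bond between N8 and N3. Bond by bond: C2-C9 breaks, N3-H3 breaks, and C9-H3 forms.

What would one expect from the drawing alone? The forecaster reasoned that a single bond between two saturated carbons has nothing pushing it to split unevenly. It thought the leaving methyl group a poor taker of hydrogen, and it judged the bond from N3 to H3 to be strong and its hydrogen not acidic. The forecaster assumed that the new nitrogen-nitrogen double bond and the positive nitrogen next to the carbanion would pay back only part of the cost. The climb was therefore expected to be very costly, and the transition state was expected to be late. On the sequence, the forecaster argued that the methyl group could not take up H3 while still bound tetrahedrally to C2. C2-C9 should therefore stretch before C9-H3 changes, and the hydrogen transfer was expected as a separate second stage.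

Now the calculation, walking from the reactant end to the product end. Conventions, so that I do not mix them up later: what follows is electronic energy at B3LYP-D3(BJ)/def2-SVP in the gas phase wherever nothing else is named, with each barrier counted from the minimum at the reactant end of the path. Also, charges are IAO charges and bond orders are Wiberg bond orders in the IAO basis.

The place to stop is the top of the path, where the thing to look at is H3 between N3 and C9 and the distance of C9 from C2. There, 61% into the stretch of the path in which the bonds change, the electronic energy at B3LYP-D3(BJ)/def2-SVP in the gas phase stands at 68.4 kcal/mol above the minimum at the reactant end of the path; C9-H3 is 1.46 Å long (bond order 0.42), C2-C9 is 2.44 Å long (0.35), N3-H3 is 1.24 Å long (0.52). This is the saddle point itself: the transition state lies at 61% of the stretch of the path in which the bonds change. Regarding its position, the blind forecast that the transition state would be late does not hold: judged by how far the bond changes have come, the transition state is central.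

How do the two breaking bonds compare there? In the computed bond changes, at the transition state, N3-H3 is less advanced than C2-C9. For the two bonds to H3, N3-H3 and C9-H3 are about equally far along at the transition state. As to the sequence of the carbon-carbon break and the new bond to hydrogen, the blind forecast that C2-C9 would change before C9-H3 along the path has the numbers leaning in its favour: they put C2-C9 ahead, though not by enough on every measure for a firm call. The forecast that the path would run in two stages does not hold: the path runs in one stage.

Next, the height. The path's own top corresponds to a barrier of 68.4 kcal/mol in electronic energy above the minimum at the reactant end of the path at B3LYP-D3(BJ)/def2-SVP in the gas phase. A single point on the same geometry yields a barrier of 76.0 kcal/mol in electronic energy above the minimum at the reactant end of the path at ωB97M-V/def2-TZVP//B3LYP-D3(BJ)/def2-SVP in the gas phase. On the size of the climb, the blind forecast of 78.0 kcal/mol for the barrier in electronic energy above the minimum at the reactant end of the path at B3LYP-D3(BJ)/def2-SVP in the gas phase came out 9.6 kcal/mol too high.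

What remains is the product end of the stretch. Look at whether methane is complete and where it stands relative to C2 and N3: 97% into the stretch of the path in which the bonds change, the electronic energy at B3LYP-D3(BJ)/def2-SVP in the gas phase stands at 42.8 kcal/mol above the minimum at the reactant end of the path; C9-H3 is 1.10 Å long (bond order 0.89), C2-C9 is 2.73 Å long (0.03), N3-H3 is 1.82 Å long (0.07).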